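What can be read off the drawings before any energy is asked for? In the diene `Cl[C:9]1=[CH:1]CC[CH:3]=[CH:5]1` a six-membered ring holds both double bonds, and the chlorine sits on C9, next to the terminus C1. The other terminus, C3, is joined to C5. In `[CH2:4]=[CH:6]C(N)=O` the amide group sits on C6, and C4 is a plain methylene end. The new bonds are C1-C6 and C3-C4. C9-C5 rises to a double bond, while C1-C9, C5-C3 and C6-C4 each drop to a single bond. The reacting atoms make a ring of six at the transition state, which is endo, with the amide carbonyl group s-cis to the reacting C6-C4 double bond.

How high should the climb be? The forecaster reasoned that the ring keeps the diene ready, so that reaching the reactive shape should cost nothing extra. It thought the amide group would help the alkene, though less than stronger acceptors would. The chlorine was expected to dampen the diene only slightly. For the reaction energy, the forecaster argued that trading two pi bonds for two sigma bonds should release a good deal of energy.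

What has to be fixed before a number means anything? Here the level is ωB97M-V/def2-TZVP//B3LYP-D3(BJ)/def2-SVP in the gas phase and the energies are given in electronic energy, unless something else is named; a barrier is counted from the separated molecules. With that settled, the saddle point stands as an 18.1 kcal/mol barrier in electronic energy above the separated molecules at ωB97M-V/def2-TZVP//B3LYP-D3(BJ)/def2-SVP in the gas phase. On the climb, the blind forecast of 18.0 kcal/mol for the barrier in electronic energy above the separated molecules at ωB97M-V/def2-TZVP//B3LYP-D3(BJ)/def2-SVP in the gas phase lies 0.1 kcal/mol under the calculated value and counts as a hit. The product side is reached with a reaction energy in electronic energy between the separate, relaxed molecules of the two sides at ωB97M-V/def2-TZVP//B3LYP-D3(BJ)/def2-SVP in the gas phase that comes to -39.5 kcal/mol. The blind forecast of -32.0 kcal/mol for the reaction energy in electronic energy between the separate, relaxed molecules of the two sides at ωB97M-V/def2-TZVP//B3LYP-D3(BJ)/def2-SVP in the gas phase lies 7.5 kcal/mol over the calculated value.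

Which number appears if the geometries stay and the level changes? Side by side, on the geometries optimised at B3LYP-D3(BJ)/def2-SVP, the saddle point's and those of the minima on both sides, the barrier in electronic energy above the separated molecules in the gas phase comes to 10.7 kcal/mol at B3LYP-D3(BJ)/def2-SVP, 15.6 kcal/mol at B3LYP-D3(BJ)/def2-TZVP, 9.3 kcal/mol at PBE0-D3(BJ)/def2-SVP, 20.2 kcal/mol at ωB97X-D/def2-TZVP and 18.1 kcal/mol at ωB97M-V/def2-TZVP. Against the geometry's own level, going from B3LYP-D3(BJ)/def2-SVP to B3LYP-D3(BJ)/def2-TZVP//B3LYP-D3(BJ)/def2-SVP, in electronic energy in the gas phase, raises the barrier, counted from the separated molecules, by 4.8 kcal/mol. With the other functional in the same basis, going from B3LYP-D3(BJ)/def2-SVP to PBE0-D3(BJ)/def2-SVP//B3LYP-D3(BJ)/def2-SVP, in electronic energy in the gas phase, lowers the barrier, counted from the separated molecules, by 1.4 kcal/mol. Finally, going from B3LYP-D3(BJ)/def2-SVP to ωB97X-D/def2-TZVP//B3LYP-D3(BJ)/def2-SVP, in electronic energy in the gas phase, raises the barrier, counted from the separated molecules, by 9.5 kcal/mol.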